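`C/[CH:6]=[CH:5]/[NH2:3].O=[C:8]=[O:7]`

Six atoms make up the ring in which the bonds change at the saddle point: N3, C5, C6, C8, O7 and H3. Four of them come from `C/[CH:6]=[CH:5]/[NH2:3]`, namely the amino nitrogen N3, one of its hydrogens H3, and the two alkene carbons C5 and C6. The other two, C8 and O7, belong to `O=[C:8]=[O:7]`.

What has to happen around this ring? The product `[H]/[N:3]=[CH:5]/[CH:6](C)[C:8](=O)[OH:7]` gives the list. C6-C8 forms, which joins the methyl-bearing carbon to the carbon of the second molecule. O7-H3 forms, and N3-H3 breaks, so the hydrogen passes from nitrogen to oxygen. C6-C5 drops to a single bond. C5-N3 rises to a double bond. C8-O7 drops to a single bond. An acid group and an imine stand where an amine, an alkene and a cumulated pair of double bonds stood.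

Where were the structures found? The saddle point and the minima on both sides of it were optimised at B3LYP-D3(BJ)/def2-SVP in the gas phase; every other level is a single point on those geometries. For the energies, what follows is electronic energy at B3LYP-D3(BJ)/def2-SVP in the gas phase wherever nothing else is named, with each barrier counted from the separated molecules.

How high is the barrier at the geometry's own level? The calculation gives a barrier of 14.4 kcal/mol in electronic energy above the separated molecules at B3LYP-D3(BJ)/def2-SVP in the gas phase.

What does the same functional give once its dispersion term is left away? The calculation gives a barrier of 18.9 kcal/mol in electronic energy above the separated molecules at B3LYP/def2-SVP//B3LYP-D3(BJ)/def2-SVP in the gas phase. Seen from the other side, at B3LYP-D3(BJ)/def2-SVP, in electronic energy, the D3(BJ) dispersion term lowers the barrier, counted from the separated molecules, by 4.5 kcal/mol.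

What comes out with another functional and another basis set? The answer of the calculation is a barrier of 20.4 kcal/mol in electronic energy above the separated molecules at M06-2X/def2-TZVP//B3LYP-D3(BJ)/def2-SVP in the gas phase.

And with the third functional, in that same basis set? Here the calculation gives a barrier of 19.8 kcal/mol in electronic energy above the separated molecules at ωB97M-V/def2-TZVP//B3LYP-D3(BJ)/def2-SVP in the gas phase.

How does each of these two stand against the level of the geometry? According to the calculation, going from B3LYP-D3(BJ)/def2-SVP to M06-2X/def2-TZVP//B3LYP-D3(BJ)/def2-SVP, in electronic energy in the gas phase, raises the barrier, counted from the separated molecules, by 6.0 kcal/mol. In the same way, going from B3LYP-D3(BJ)/def2-SVP to ωB97M-V/def2-TZVP//B3LYP-D3(BJ)/def2-SVP, in electronic energy in the gas phase, raises the barrier, counted from the separated molecules, by 5.3 kcal/mol.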